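Notes to self, groups first. In `C[N-:4][N+:1]#[C:3]C(F)(F)F` a methyl group sits on N4, which carries the formal negative charge, and a trifluoromethyl group sits on C3. N1 stands between them with the formal positive charge and is triply bonded to C3. In `Clc1ccccc1C[C:8]#[CH:2]` C2 is the terminal alkyne carbon with its hydrogen, and C8 carries a methylene link to the chlorinated benzene ring. The product is `C[n:4]1[n:1][c:3](C(F)(F)F)[cH:2][c:8]1Cc1ccccc1Cl`. It keeps the methyl on N4, the trifluoromethyl group on C3 and the benzyl group on C8, and C2 keeps its hydrogen. C3-C2 forms and N4-C8 forms. The product has a five-membered ring with two adjacent nitrogens.

The step drawn here, read from left to right, is a 1,3-dipolar cycloaddition of a nitrile imine to an alkyne.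

How high should the climb be, judging from the drawing alone? The forecaster judged the dipole to be reactive and high in energy. The forecaster reasoned that the trifluoromethyl group on C3 would make that carbon more electrophilic. It reasoned that this should help C2 approach. The forecaster expected a low barrier once dispersion between the fragments was counted. For the far end of the path, the forecaster expected a strongly negative reaction energy. It reasoned that an alkyne pi bond and the charge separation of the dipole would be traded for two new bonds and an aromatic ring.

Now to the energies. The level is ωB97M-V/def2-TZVP//B3LYP-D3(BJ)/def2-SVP in the gas phase and the energies are given in electronic energy, unless something else is named; a barrier is counted from the separated molecules. The calculation finds a barrier in electronic energy above the separated molecules at ωB97M-V/def2-TZVP//B3LYP-D3(BJ)/def2-SVP in the gas phase that comes to 8.6 kcal/mol. The blind forecast of 11.0 kcal/mol for the barrier in electronic energy above the separated molecules at ωB97M-V/def2-TZVP//B3LYP-D3(BJ)/def2-SVP in the gas phase lies 2.4 kcal/mol over the calculated value.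

Where does the count start? The same saddle point also carries a barrier in electronic energy above the complex of the two partners at ωB97M-V/def2-TZVP//B3LYP-D3(BJ)/def2-SVP in the gas phase that comes to 12.7 kcal/mol. How far apart do the two zeros lie? Counted from the complex of the two partners the barrier in electronic energy at B3LYP-D3(BJ)/def2-SVP in the gas phase is 7.9 kcal/mol higher than counted from the separated molecules. The depth of the complex is no sharp number here: in a double-zeta basis close partners borrow each other's basis functions, and that lowers both the complex and the transition state by a few kcal/mol against the separated molecules.

Next, the same structures with other methods on top. The barrier in electronic energy above the separated molecules in the gas phase, always with the saddle point and the minima on both sides as optimised at B3LYP-D3(BJ)/def2-SVP, comes to 3.9 kcal/mol at B3LYP-D3(BJ)/def2-SVP, 7.0 kcal/mol at ωB97X-D/def2-SVP, 9.9 kcal/mol at ωB97X-D/def2-TZVP and 8.6 kcal/mol at ωB97M-V/def2-TZVP. Set against the geometry's own level, going from B3LYP-D3(BJ)/def2-SVP to ωB97X-D/def2-SVP//B3LYP-D3(BJ)/def2-SVP, in electronic energy in the gas phase, raises the barrier, counted from the separated molecules, by 3.1 kcal/mol. With the wider basis, going from B3LYP-D3(BJ)/def2-SVP to ωB97X-D/def2-TZVP//B3LYP-D3(BJ)/def2-SVP, in electronic energy in the gas phase, raises the barrier, counted from the separated molecules, by 6.0 kcal/mol.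

Solvent goes last in these notes. Going from the gas phase to a conductor-like polarizable continuum model of acetonitrile at B3LYP-D3(BJ)/def2-SVP, in electronic energy, raises the barrier, counted from the separated molecules, by 1.4 kcal/mol. Next, going from the gas phase to the SMD (solvation model based on density) continuum model of acetonitrile at B3LYP-D3(BJ)/def2-SVP, in electronic energy, raises the barrier, counted from the separated molecules, by 1.3 kcal/mol. For the other solvent, going from the gas phase to a conductor-like polarizable continuum model of toluene at B3LYP-D3(BJ)/def2-SVP, in electronic energy, moves the barrier, counted from the separated molecules, by 0.9 kcal/mol, which counts as about the same. And going from the gas phase to the SMD (solvation model based on density) continuum model of toluene at B3LYP-D3(BJ)/def2-SVP, in electronic energy, moves the barrier, counted from the separated molecules, by 0.9 kcal/mol, which counts as about the same.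

Last, where the step leads. The step delivers a -114.9 kcal/mol reaction energy in electronic energy between the minima at the two ends of the path at ωB97M-V/def2-TZVP//B3LYP-D3(BJ)/def2-SVP in the gas phase. It also carries a -110.1 kcal/mol reaction energy in electronic energy between the minima at the two ends of the path at B3LYP-D3(BJ)/def2-SVP in the gas phase. The full separation shows a -119.4 kcal/mol reaction energy in electronic energy between the separate, relaxed molecules of the two sides at ωB97M-V/def2-TZVP//B3LYP-D3(BJ)/def2-SVP in the gas phase. The blind forecast of -76.0 kcal/mol for the reaction energy in electronic energy between the separate, relaxed molecules of the two sides at ωB97M-V/def2-TZVP//B3LYP-D3(BJ)/def2-SVP in the gas phase lies 43.4 kcal/mol over the calculated value.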